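Which bonds have to be made and broken in `C[CH:2]=[N+:4]=[N-:1].COC(=O)[CH:9]=[C:5](C)C>>COC(=O)[C@@H:9]1[N:1]=[N:4][C@@H:2](C)[C:5]1(C)C`, and what barrier does this step carry?

As drawn, from left to right, this step is a 1,3-dipolar cycloaddition of a diazo compound to an alkene.

Two bonds have to be made, C2-C5 and N1-C9. As drawn, no pair of atoms loses its connection outright. C2-N4 drops to a single bond, and C5-C9 drops to a single bond. N4-N1 is drawn as a double bond on both sides of the arrow.

The diazo compound `C[CH:2]=[N+:4]=[N-:1]` is diazoethane. Its reacting chain runs from C2 through N4 to N1. C2 bears one methyl group and one hydrogen, N4 carries the formal positive charge, and the terminal N1 carries the formal negative charge. The alkene `COC(=O)[CH:9]=[C:5](C)C` has two different ends. C9 bears one hydrogen and the methyl ester group, while C5 bears two methyl groups and no hydrogen.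

The new bonds link each end of the diazo chain to one alkene carbon. C2, with its methyl group, is joined to C5, the carbon with two methyl groups. The terminal N1 is joined to C9, the carbon with the ester group.

The product `COC(=O)[C@@H:9]1[N:1]=[N:4][C@@H:2](C)[C:5]1(C)C` holds a new five-membered ring of C9, N1, N4, C2 and C5, and both formal charges are gone. C5 now bears four carbons: its two methyl groups, C2 and C9. C2 and C9 each retain their hydrogen and their substituent, and both are drawn as stereocentres.

The geometries come from B3LYP-D3(BJ)/def2-SVP; the barriers, electronic energies in the gas phase, count from the separated molecules.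

This step's barrier is 10.4 kcal/mol at B3LYP-D3(BJ)/def2-SVP and 12.8 kcal/mol at B3LYP-D3(BJ)/def2-TZVP: it moves by +2.4 kcal/mol.

For that change the class's median is +2.9 kcal/mol over 633 steps computed alike; eight of ten lie between +2.1 kcal/mol and +4.3 kcal/mol; this step lies inside that span.

The barrier at B3LYP-D3(BJ)/def2-SVP with the class's median added came within 1.4 kcal/mol of the barrier at B3LYP-D3(BJ)/def2-TZVP in eight of ten or more of these steps: allow for as much on a next step of the class.

On this step itself 10.4 kcal/mol with the median added gives 13.3 kcal/mol, 0.5 kcal/mol from the 12.8 kcal/mol at B3LYP-D3(BJ)/def2-TZVP: within that allowance.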